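Let us start where the forecaster starts, with nothing but the two drawings, `C[C@@:7]12[CH-:8][N@+:1]1(O)CN2` and `C[C:7]1=[CH:8][N:1](O)CN1`. The forecaster thought at once of a three-membered ring that should open readily. We can read the ring off the drawing: N1, C7 and C8 are its three atoms. N1 carries a formal positive charge and a hydroxyl group, C8 carries a formal negative charge, and C7 bears the methyl group. In the product both formal charges are gone and a five-membered ring remains. N1-C7 breaks, and C7-C8 rises to a double bond.

How does the forecaster get from there to a barrier? The forecaster reasoned that the bond to the cationic nitrogen would be weakened by that charge. It reasoned that the methyl group should support the cationic character developing at the carbon as the bond lets go. The forecaster judged the carbanion to be poorly stabilised, so that turning its lone pair into a pi bond should be a strong pull. The only cost it expected was the stretch of the breaking bond and the twist that would line up the lone pair. The barrier was therefore expected to be low, and the step was expected to release a great deal of energy. For an opening of that kind the forecaster reasoned that the transition state should come early. The breaking bond would then be stretched only somewhat beyond its length in the reactant.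

Now we turn to the geometry. The calculation gives N1-C7 at 1.50 Å at the reactant end of the path, and then N1-C7 at 1.82 Å at the transition state. For what comes next we need a convention: by bond order is meant the Wiberg bond order in the IAO basis, by charge the IAO charge, at B3LYP-D3(BJ)/def2-SVP. With that in hand, the calculation gives a bond order of 0.55 for N1-C7 at the transition state and a bond order of 1.19 for C7-C8. Along the way, N1-C7 has covered 35% of the way to its product bond order. We also want to know where the charge goes on the two atoms that part. On nitrogen the calculation gives a charge of 0.17 e on N1 at the reactant end of the path and then a charge of 0.08 e on N1 at the transition state. On carbon it gives a charge of 0.21 e on C7 at the reactant end of the path and then a charge of 0.24 e on C7 at the transition state. As for the course of the opening, the path runs in one stage.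

Only now do we ask about energies, and for those the level is ωB97M-V/def2-TZVP//B3LYP-D3(BJ)/def2-SVP in the gas phase and the energies are given in electronic energy, unless something else is named; a barrier is counted from the minimum at the reactant end of the path. The climb to the saddle point comes out in the calculation as a barrier of 13.4 kcal/mol in electronic energy above the minimum at the reactant end of the path at ωB97M-V/def2-TZVP//B3LYP-D3(BJ)/def2-SVP in the gas phase. Across the whole step the calculation gives a reaction energy of -73.6 kcal/mol in electronic energy between the minima at the two ends of the path at ωB97M-V/def2-TZVP//B3LYP-D3(BJ)/def2-SVP in the gas phase.

We go through the items one at a time. On the length of the breaking bond: the blind forecast of 1.85 Å for N1-C7 at the transition state came out 0.03 Å too long, which counts as a hit. On the position of the saddle point: the blind forecast that the transition state would be early holds: the transition state is early. On the barrier: the blind forecast of 6.0 kcal/mol for the barrier in electronic energy above the minimum at the reactant end of the path at ωB97M-V/def2-TZVP//B3LYP-D3(BJ)/def2-SVP in the gas phase came out 7.4 kcal/mol too low.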